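The forecaster's first thought on seeing the two structures was that the anionic nitrogen bearing the phenyl group should be the nucleophilic end of the dipole, although the phenyl group should delocalize some of its charge. The step as drawn is `C/[N:5]=[N+:2](\C)[N-:8]c1ccccc1.CS[C:1]#[CH:7]>>CS[C:1]1=[CH:7][N:8](c2ccccc2)[N:2](C)[N:5]1C`. As drawn, from left to right, this step is a 1,3-dipolar cycloaddition of an azimine to an alkyne. Partner A is `C/[N:5]=[N+:2](\C)[N-:8]c1ccccc1`, which bears N2, N5 and N8, and partner B is `[CH:7]#[C:1]SC`, which bears C1 and C7.

In partner A the three nitrogens form a chain with N2 in the middle, formally cationic and bearing a methyl group. N5 is the imine-type end and also bears a methyl group, and N8 is the formally anionic end with the phenyl group. In partner B, C1 bears the methylthio group and C7 is the terminal carbon with its hydrogen. Two bonds form, N5-C1 and N8-C7, and they close a five-membered ring in which N2 stands between N5 and N8 and C1 is joined to C7 by a double bond, while the N5-N2 double bond drops to a single bond.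

The forecaster reasoned that N8 should reach toward the bare terminal carbon C7 and that this bond should be the more advanced one. The methylthio group was thought to donate lone-pair density into the alkyne. C1 should therefore stabilize developing positive character, and N5 should pair with it as the more electrophilic end of the dipole, but here the forecaster had the polarity match backwards: an electrophilic end would be matched with C7, the carbon that such donation makes nucleophilic. The forecaster judged that N5-C1 would be the laggard. A methyl group on N5, the sulfur substituent on C1 and a weaker orbital match would keep this bond the longer of the two. The forecaster reasoned that a reactive azimine and a strongly exothermic ring closure should favour the step, whereas an electron-rich alkyne should be a poor match for a dipole with a phenyl-stabilized anionic end. The forecaster assumed that entropy would be largely paid already at the complex of the two partners. The forecaster pictured two partly formed bonds and an alkyne only beginning to bend, and it concluded that the transition state should sit at a central position on the path.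

Now the calculated path. The path runs in one stage, and its saddle point has a single imaginary frequency of 429i cm-1. Turning to the geometry of the saddle point, the optimised structure has an N5-C1 distance of 2.13 Å at the transition state. The forecast of 2.35 Å for N5-C1 was 0.22 Å too long. The other new bond stands in the computed structure with an N8-C7 distance of 2.14 Å. The forecast of 2.15 Å for N8-C7 was 0.01 Å too long, which counts as a hit. For scale, the ring closes with an N5-C1 distance of 1.41 Å at the product end of the path and an N8-C7 distance of 1.42 Å.

How far have the bonds come in electronic terms? The charges are IAO charges and the bond orders are of Wiberg's kind, in the IAO basis, at B3LYP-D3(BJ)/def2-SVP. The two new bonds stand with an N5-C1 bond order of 0.35 at the transition state and an N8-C7 bond order of 0.34. Inside the partners the saddle point keeps an N5-N2 bond order of 1.28, an N2-N8 bond order of 1.26 and a C1-C7 bond order of 2.40. The two forming bonds have made 33% of their change in bond order on average, and at the transition state, N5-C1 and N8-C7 are about equally far along. The blind forecast that the transition state would be central does not hold: this is an early transition state.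

Next comes the electronic side of the encounter. Among the frontier orbitals, the gap from the HOMO of partner B to the LUMO of partner A at B3LYP-D3(BJ)/def2-SVP, 4.8 eV, is smaller than the gap from the HOMO of partner A to the LUMO of partner B at B3LYP-D3(BJ)/def2-SVP, 5.2 eV. On the charge side, partner A has given up 0.04 e of charge at the transition state, and partner B has taken up 0.04 e of charge at the transition state.

Energies come last. What follows is free energy (low modes after Grimme, 1 M) at ωB97X-D/def2-TZVP on geometries from B3LYP-D3(BJ)/def2-SVP in the gas phase wherever nothing else is named, with each barrier counted from the complex of the two partners. For the cost of deforming the partners, the electronic distortion energy of partner A at B3LYP-D3(BJ)/def2-SVP in the gas phase, 16.3 kcal/mol, is larger than that of partner B, 13.6 kcal/mol. The 16.3 kcal/mol of electronic energy to distort partner A, the 13.6 kcal/mol of electronic energy to distort partner B and the electronic interaction energy of -17.5 kcal/mol between them add up to the barrier of 12.4 kcal/mol in electronic energy above the separated molecules at B3LYP-D3(BJ)/def2-SVP in the gas phase. Beyond the saddle point the path leads to the product, with a -37.3 kcal/mol reaction energy in free energy (low modes after Grimme, 1 M) between the minima at the two ends of the path at ωB97X-D/def2-TZVP//B3LYP-D3(BJ)/def2-SVP in the gas phase. The climb comes out as a barrier of 27.9 kcal/mol in free energy (low modes after Grimme, 1 M) above the complex of the two partners at ωB97X-D/def2-TZVP//B3LYP-D3(BJ)/def2-SVP in the gas phase. The blind forecast of 17.0 kcal/mol for the barrier in free energy (low modes after Grimme, 1 M) above the complex of the two partners at ωB97X-D/def2-TZVP//B3LYP-D3(BJ)/def2-SVP in the gas phase was 10.9 kcal/mol too low.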